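`C=C[N:3]=[N+:8]=[N-:7].CS(=O)(=O)/[CH:9]=[CH:6]/C`

The question is what changes in this azide cycloaddition, at the barrier and at the transition state, when the group on C9 of the alkene goes from methyl to methylsulfonyl. The reaction as drawn is `C=C[N:3]=[N+:8]=[N-:7].CS(=O)(=O)/[CH:9]=[CH:6]/C>>C=C[N:3]1[N:8]=[N:7][C@@H:6](C)[C@@H:9]1S(C)(=O)=O`. N3 of `C=C[N:3]=[N+:8]=[N-:7]` carries the vinyl group, N7 is the terminal nitrogen, and C6 of the alkene carries a methyl group. C9 carries the methylsulfonyl group here. In the other member the alkene is `C/[CH:9]=[CH:6]/C`, with a methyl group on C9. The new bonds are N3-C9 and N7-C6, so a ring of five atoms closes. The varied group therefore stands directly on an atom that gains a bond.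

The forecaster reasoned that the methylsulfonyl group would make the alkene strongly electron-poor. It reasoned that the group would pull down the empty orbital of the alkene and narrow the frontier gap to the filled orbital of the azide. The forecaster judged that neither frontier pairing would be well matched in the dialkyl alkene. The forecaster concluded that the methylsulfonyl member would have the lower barrier, with a clear gap to the methyl member.

Here the level is ωB97M-V/def2-TZVP//B3LYP-D3(BJ)/def2-SVP in the gas phase, energies are told in electronic energy and a barrier is measured from the separated molecules, save where something else is named. On the order of the two barriers, the blind forecast that the methylsulfonyl member would have the lower barrier holds: the barrier in electronic energy above the separated molecules at ωB97M-V/def2-TZVP//B3LYP-D3(BJ)/def2-SVP in the gas phase for the methylsulfonyl member, 19.1 kcal/mol, is lower than that for the methyl member, 20.9 kcal/mol. The blind forecast of 4.0 kcal/mol for the gap by which the methylsulfonyl member would lie below the other, both barriers taken in electronic energy above the separated molecules at ωB97M-V/def2-TZVP//B3LYP-D3(BJ)/def2-SVP in the gas phase, came out 2.2 kcal/mol too large. In the calculation, the barrier in electronic energy above the separated molecules at ωB97M-V/def2-TZVP//B3LYP-D3(BJ)/def2-SVP in the gas phase of the methylsulfonyl member lies 1.8 kcal/mol below that of the methyl member.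

Now the transition states, in each of which the reacting atoms form a ring of five atoms. The group sits on C9. The bond to ask about next is N3-C9. N3-C9 at the transition state of the methyl member, 2.20 Å, is longer than that bond at the transition state of the methylsulfonyl member, 2.11 Å. The other forming bond is N7-C6, at the end of the alkene that carries a methyl group in both members. N7-C6 at the transition state of the methylsulfonyl member, 2.06 Å, is shorter than that bond at the transition state of the methyl member, 2.13 Å. Comparing the two forming bonds in each member, N7-C6 at the transition state of the methylsulfonyl member, 2.06 Å, is shorter than N3-C9, 2.11 Å, and N7-C6 at the transition state of the methyl member, 2.13 Å, is shorter than N3-C9, 2.20 Å.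

Bond orders are Wiberg bond orders in the IAO basis, at B3LYP-D3(BJ)/def2-SVP. By that measure, the two members are about the same in the share of its change in bond order that N3-C9 has made and the share of its change in bond order that N7-C6 has made, all at the transition state. As for the position along the path, the transition state is early in both members. At the product end, the reaction energy in electronic energy between the separate, relaxed molecules of the two sides at ωB97M-V/def2-TZVP//B3LYP-D3(BJ)/def2-SVP in the gas phase for the methyl member, -34.2 kcal/mol, is lower than that for the methylsulfonyl member, -31.6 kcal/mol. For comparison, the barrier in electronic energy above the separated molecules at B3LYP-D3(BJ)/def2-SVP in the gas phase for the methyl member, 14.1 kcal/mol, is higher than that for the methylsulfonyl member, 10.7 kcal/mol.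

Does the N7-C6 distance at the transition state go along with the barrier in this pair?

In this pair the lower barrier in electronic energy above the separated molecules at ωB97M-V/def2-TZVP//B3LYP-D3(BJ)/def2-SVP in the gas phase goes with the shorter N7-C6 distance at the transition state.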